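`C=C/[CH:5]=[C:6]([N+](=O)[O-])\[CH:9]=[CH:3]/[CH3:7]`

I look first at what hangs on the chain. C6 carries the nitro group, C5 next to it carries a vinyl group, and C7 at the far end is a plain methyl carbon. C9 and C3 hold only hydrogen. The step as drawn is `C=C/[CH:5]=[C:6]([N+](=O)[O-])\[CH:9]=[CH:3]/[CH3:7]>>C=C[CH2:5]/[C:6]([N+](=O)[O-])=[CH:9]\[CH:3]=[CH2:7]`.

The step drawn here, read from left to right, is a [1,5]-sigmatropic hydrogen shift.

Read the drawing from left to right. The chain from C7 to C5 runs through C3 and C9 and C6. The H7-C7 bond breaks and the H7-C5 bond forms, so a hydrogen travels from one end of the chain to the other. C7-C3 rises to a double bond and C9-C6 rises to a double bond. C3-C9 drops to a single bond and C6-C5 drops to a single bond. The nitro group stays on C6, the vinyl group stays on C5, and C5 ends up as a methylene carbon holding two hydrogens.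

How hard should that be? The forecaster mistook C6 for the reacting chain's central carbon, which is C9, and so reasoned that the nitro group would stabilise partial negative charge developing at C6. It expected a barrier somewhat under that of an unsubstituted pentadiene. It thought the tight concerted shift would keep that saving from being dramatic. The vinyl group on C5 was thought to be a spectator.

The forecaster expected the step to be uphill as well. It reasoned that the vinyl group would be cut off from the conjugated system at the new methylene carbon C5. It reasoned too that the new terminal double bond would carry one alkyl substituent fewer than the bond lost. It judged that these two losses would cost the product real energy.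

To give the step numbers, unless the sentence names something else, read every energy as electronic energy at ωB97M-V/def2-TZVP on geometries from B3LYP-D3(BJ)/def2-SVP in the gas phase and every barrier as measured from the reactant at its lowest located minimum. The climb to the saddle point is a barrier that comes to 41.3 kcal/mol above the reactant at its lowest located minimum, in electronic energy at ωB97M-V/def2-TZVP//B3LYP-D3(BJ)/def2-SVP in the gas phase.

The blind forecast of 33.0 kcal/mol for the barrier in electronic energy above the reactant at its lowest located minimum at ωB97M-V/def2-TZVP//B3LYP-D3(BJ)/def2-SVP in the gas phase proved 8.3 kcal/mol too low.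

The count has a second starting point, and there the calculation shows a barrier that comes to 36.9 kcal/mol above the minimum at the reactant end of the path, in electronic energy at ωB97M-V/def2-TZVP//B3LYP-D3(BJ)/def2-SVP in the gas phase.

Next, the method changes while the structures stay put. Keeping the structures of the saddle point and of the minima on both sides as B3LYP-D3(BJ)/def2-SVP gave them, the barrier in electronic energy above the reactant at its lowest located minimum in the gas phase is 37.9 kcal/mol at B3LYP-D3(BJ)/def2-SVP, 41.5 kcal/mol at M06-2X/def2-TZVP, 36.0 kcal/mol at PBE0-D3(BJ)/def2-SVP, 39.7 kcal/mol at ωB97X-D/def2-SVP and 41.3 kcal/mol at ωB97M-V/def2-TZVP. Taking the methods in turn, with B3LYP-D3(BJ)/def2-SVP as the reference, M06-2X/def2-TZVP//B3LYP-D3(BJ)/def2-SVP gives a barrier, counted from the reactant at its lowest located minimum, that is 3.6 kcal/mol higher, in electronic energy in the gas phase. Next in line, with B3LYP-D3(BJ)/def2-SVP as the reference, ωB97X-D/def2-SVP//B3LYP-D3(BJ)/def2-SVP gives a barrier, counted from the reactant at its lowest located minimum, that is 1.8 kcal/mol higher, in electronic energy in the gas phase. And for the third, with B3LYP-D3(BJ)/def2-SVP as the reference, PBE0-D3(BJ)/def2-SVP//B3LYP-D3(BJ)/def2-SVP gives a barrier, counted from the reactant at its lowest located minimum, that is 1.9 kcal/mol lower, in electronic energy in the gas phase.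

That leaves where the hydrogen ends up. The step ends with a reaction energy of 3.0 kcal/mol between the reactant and the product, each at its lowest located minimum, in electronic energy at ωB97M-V/def2-TZVP//B3LYP-D3(BJ)/def2-SVP in the gas phase.

The blind forecast of 6.0 kcal/mol for the reaction energy in electronic energy between the reactant and the product, each at its lowest located minimum at ωB97M-V/def2-TZVP//B3LYP-D3(BJ)/def2-SVP in the gas phase proved 3.0 kcal/mol too high.

The path shows a reaction energy of 0.4 kcal/mol between the minima at the two ends of the path, in electronic energy at ωB97M-V/def2-TZVP//B3LYP-D3(BJ)/def2-SVP in the gas phase. The geometry method gives a reaction energy of 2.7 kcal/mol between the minima at the two ends of the path, in electronic energy at B3LYP-D3(BJ)/def2-SVP in the gas phase.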